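Let us read the reactant `[CH2:2]=[C:3](O)[CH:4]1N[C:6]1(C)[CH3:5]` group by group. A three-membered ring holds the nitrogen and two carbons, C4 and C6. C6 carries two methyl groups, and one of them is C5, with the hydrogen H5 among its three hydrogens. C4 carries one hydrogen and the carbon C3, and C3 bears a hydroxyl group and a methylene end, C2. We write the whole reaction out with its labels: `C[C:6]1([CH3:5])N[CH:4]1[C:3](O)=[CH2:2]>>C[C:6](N/[CH:4]=[C:3](\O)[CH3:2])=[CH2:5]`.

On the right the three-membered ring is gone. C6 now carries one methyl group and C5 as a methylene end, C3 carries the hydroxyl group and C2 as a methyl group, and the nitrogen stays bonded to C4 and C6. One bond forms and two break: C2-H5 forms, C5-H5 breaks and C6-C4 breaks. Three others change order: C6-C5 rises to a double bond, C3-C4 rises to a double bond, and C2-C3 drops to a single bond. Going round from C2 we pass C3, C4, C6 and C5 and reach H5, and the reacting atoms make a ring of six.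

What would a forecaster make of this from the drawing alone? The forecaster reasoned that opening the ring would carry the step strongly downhill. It argued that this opening and a push from the nitrogen and the oxygen should cut the barrier. It pictured H5 moving away from C5 by the time it would come within reach of C2. The forecaster argued that C6-C4 would stretch early and that C5 would flatten toward its alkene geometry, so C5-H5 should run ahead of C2-H5. The forecaster concluded that such a downhill step should have an early transition state close to the reactant. The forecaster assumed one concerted transition state with no intermediate, so the path would run in one stage.

With that on the board, we turn to the calculation. Three questions go up beside the drawing: how high the climb is, where along the stretch its top lies, and how the two bonds to H5 share the work. Before any number we fix the convention: what follows is electronic energy at B3LYP-D3(BJ)/def2-SVP in the gas phase wherever nothing else is named, with each barrier counted from the minimum at the reactant end of the path. By bond order is meant the Wiberg bond order in the IAO basis.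

Now we walk along the path. Our eyes go to H5, its two carbons and the ring bond C6-C4: at 25% of the stretch of the path in which the bonds change the electronic energy at B3LYP-D3(BJ)/def2-SVP in the gas phase is 37.4 kcal/mol above the minimum at the reactant end of the path, with C2-H5 at 1.77 Å (bond order 0.12), C5-H5 at 1.17 Å (0.81), C6-C4 at 1.75 Å (0.72).

And how high is the top of the climb? The step carries a 53.8 kcal/mol barrier in electronic energy above the minimum at the reactant end of the path at B3LYP-D3(BJ)/def2-SVP in the gas phase. Right beside it stands a 58.1 kcal/mol barrier in electronic energy above the minimum at the reactant end of the path at ωB97M-V/def2-TZVP//B3LYP-D3(BJ)/def2-SVP in the gas phase. The blind forecast of 32.0 kcal/mol for the barrier in electronic energy above the minimum at the reactant end of the path at B3LYP-D3(BJ)/def2-SVP in the gas phase came out 21.8 kcal/mol too low.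

Where along the stretch does that top lie? The transition state lies at 43% of the stretch of the path in which the bonds change. The blind forecast that the transition state would be early does not hold: judged by how far the bond changes have come, the transition state is central.

What about the two bonds to H5 at that top? C5-H5 and C2-H5 are about equally far along at the transition state. Turning to their sequence along the whole stretch, the blind forecast that C5-H5 would change before C2-H5 along the path does not hold: along the path C5-H5 and C2-H5 change together.

And the overall course of the path? The forecast that the path would run in one stage holds: the path runs in one stage.

The same three bonds come back on the far side of the top: at 99% of the stretch of the path in which the bonds change the electronic energy at B3LYP-D3(BJ)/def2-SVP in the gas phase is 32.2 kcal/mol above the minimum at the reactant end of the path, with C2-H5 at 1.11 Å (bond order 0.90), C5-H5 at 2.29 Å (0.03), C6-C4 at 2.11 Å (0.07). At 99% of that stretch the path is not yet at its end: the energy there lies 44.4 kcal/mol above the minimum at the product end of the path. The step has a reaction energy in electronic energy between the minima at the two ends of the path at B3LYP-D3(BJ)/def2-SVP in the gas phase that comes to -12.2 kcal/mol.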